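Let us put the step on the board: `[CH:3]#[N+:1][S-:6].c1ccc([C:2]2=[CH:8]CCC2)nc1>>c1ccc([C@:2]23CCC[C@H:8]2[S:6][N:1]=[CH:3]3)nc1`. In the right-hand molecule, C2 carries the pyridine ring, joined through the ring carbon next to the pyridine nitrogen, and C2 also belongs to the cyclopentene ring. Its neighbour across the double bond, C8, carries one hydrogen. In the left-hand molecule, C3 carries one hydrogen and is bonded to N1, and N1 is bonded to S6; N1 has the formal plus charge and S6 the formal minus. As drawn, from left to right, this step is a 1,3-dipolar cycloaddition of a nitrile sulfide to an alkene. Reading the two sides against each other, C3-C2 forms, S6-C8 forms and C2-C8 drops to a single bond. C3-N1 is drawn triple on the left and double on the right. The pyridine ring stays on C2.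

We have the saddle point of this step and the minima on both sides optimised at B3LYP-D3(BJ)/def2-SVP. At two further levels, B3LYP/def2-SVP and B3LYP/6-31G(d), we keep those geometries and take single points. Our questions are plain. How high is the saddle point at the geometry's own level? What does each of the other two levels do to that barrier? And what happens to the reaction energy?

What follows is electronic energy at B3LYP-D3(BJ)/def2-SVP in the gas phase wherever nothing else is named, with each barrier counted from the separated molecules. We write the shifts down ahead of the barriers, one level at a time. Going from B3LYP-D3(BJ)/def2-SVP to B3LYP/def2-SVP//B3LYP-D3(BJ)/def2-SVP, in electronic energy in the gas phase, raises the barrier, counted from the separated molecules, by 9.9 kcal/mol. The next line on the board names a different basis set: going from B3LYP-D3(BJ)/def2-SVP to B3LYP/6-31G(d)//B3LYP-D3(BJ)/def2-SVP, in electronic energy in the gas phase, raises the barrier, counted from the separated molecules, by 10.0 kcal/mol (this shift includes the effect of dropping the dispersion correction).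

Now for the barriers themselves, in the same order. The calculation finds a barrier of 2.1 kcal/mol in electronic energy above the separated molecules at B3LYP-D3(BJ)/def2-SVP in the gas phase. Next on the board comes a barrier of 12.1 kcal/mol in electronic energy above the separated molecules at B3LYP/def2-SVP//B3LYP-D3(BJ)/def2-SVP in the gas phase. The last line carries a barrier of 12.1 kcal/mol in electronic energy above the separated molecules at B3LYP/6-31G(d)//B3LYP-D3(BJ)/def2-SVP in the gas phase.

That leaves the two ends of the step. We start with a reaction energy of -44.9 kcal/mol in electronic energy between the separate, relaxed molecules of the two sides at B3LYP-D3(BJ)/def2-SVP in the gas phase. Beside it we write a reaction energy of -34.7 kcal/mol in electronic energy between the separate, relaxed molecules of the two sides at B3LYP/def2-SVP//B3LYP-D3(BJ)/def2-SVP in the gas phase. The third entry is a reaction energy of -36.3 kcal/mol in electronic energy between the separate, relaxed molecules of the two sides at B3LYP/6-31G(d)//B3LYP-D3(BJ)/def2-SVP in the gas phase. Outside that comparison, ωB97M-V/def2-TZVP, which benchmarks usually find more accurate, gives this step a barrier of 6.2 kcal/mol and a reaction energy of -52.8 kcal/mol on the same geometries.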